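Which bonds between the labelled atoms have to be made and broken in `C[C@@:4]1([NH2:5])C[C@@H:7]1[CH:6]=O>>C[C:4]1=[CH:7]C1.O=[CH:6][NH2:5]`, and what does each reacting atom bear at the end?

Sorted by what happens to the bonds, this step stands with steps that start from one molecule, from two public data sets, recomputed at one level, in which likewise a carbon-nitrogen bond forms, a carbon-carbon bond breaks, a carbon-nitrogen bond breaks and a carbon-carbon single bond becomes a double bond. Membership goes by the changing bonds and by which of them share an atom, not by what else the molecule bears; the largest member has 10 non-hydrogen atoms.

N5-C6 has to form, C7-C6 has to break, C4-N5 has to break, and C4-C7 rises to a double bond. The reactant is a cyclopropane: its three ring atoms are C4, C7 and one methylene carbon, and C4-C7 is one of the ring bonds. C4 bears a methyl group and the amino group, whose nitrogen is N5. C7 bears one hydrogen and the formyl group, whose carbon is C6. The amino group and the formyl group stand on neighbouring ring atoms, and N5, C4, C7 and C6 make an open chain in that order, with N5 and C6 at its ends. At the saddle point these reacting atoms form a ring of four atoms. The step yields two molecules. Formamide holds the new N5-C6 bond, which joins the amino group to the formyl carbon. The other product is methylcyclopropene, whose three-membered ring now holds the C4-C7 double bond, with the methyl group on C4 and one hydrogen on C7.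

The two barriers told here count from the minimum at the reactant end of the path; in this class one molecule passes through the saddle point; all at B3LYP-D3(BJ)/def2-SVP in the gas phase, the geometries and harmonic frequencies too. Zero-point energy is what a molecule's vibrations keep at absolute zero; a barrier takes in its change from starting point to saddle point. This step has an electronic barrier of 74.0 kcal/mol; with zero-point energy it stands at 71.3 kcal/mol: a correction of -2.7 kcal/mol. 387 of this class's steps give a median correction of -2.6 kcal/mol; their middle four fifths span -3.4 kcal/mol to -1.6 kcal/mol; the step told here lies inside that range. Taking 2.6 kcal/mol off the electronic barrier of each of these steps gave the one with zero-point energy to within 1.0 kcal/mol in at least four cases in five: the margin to keep. 74.0 kcal/mol less 2.6 kcal/mol leaves 71.4 kcal/mol; computed: 71.3 kcal/mol; the gap, 0.1 kcal/mol, lies inside the margin.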